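What happens in `CC(=O)O[C@H:9]1[CH2:2][C:1](c2ccccc2)=[N:4]1>>CC(=O)O/[CH:9]=[N:4]/[C:1](c1ccccc1)=[CH2:2]`, and how high is the barrier for it?

Start with the bonds. Nothing has to be made between atoms that were unbonded, and one bond has to be broken: C2-C9 breaks. The other three changes are changes of bond order. C2-C1 rises to a double bond. N4-C9 rises to a double bond. C1-N4 drops to a single bond.

Now read the reactant. It holds a four-membered ring of three carbons and one nitrogen. C1 carries the phenyl group and is double-bonded to N4. C2 is the methylene carbon, joined to C1 and to C9. C9 carries one hydrogen and the acetoxy group, and its bond to N4 closes the ring. C9 is a stereocentre as drawn.

Go round the ring and each of its four bonds turns up among the changes, so the whole ring takes part in this one step. With C2-C9 broken, the four atoms run as an open chain from C2 through C1 and N4 to C9. The product has two double bonds joined through the C1-N4 single bond. C2 is now a methylene end on C1, and the phenyl group stays on C1. At the other end of the chain, C9 is a doubly bonded carbon with its hydrogen and the acetoxy group, and the stereocentre of the reactant is gone. No hydrogen moves and no atom leaves: reactant and product are isomers, the same atoms in a new connection.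

How high the saddle point between these two structures stands is a question for the calculation.

Energies are electronic, at B3LYP-D3(BJ)/def2-SVP; the barrier is counted from the minimum at the reactant end of the path; each number in a solvent rests on single points at the gas-phase geometries and is set against the gas phase; 0.5 kcal/mol or less counts as about the same.

For this ring opening the calculation finds a barrier of 27.4 kcal/mol in the gas phase.

The conductor-like model raises the barrier by 0.8 kcal/mol in acetonitrile and raises it by 0.4 kcal/mol in toluene: the second counts as about the same as in the gas phase.

SMD raises the barrier by 1.6 kcal/mol in acetonitrile and raises it by 1.1 kcal/mol in toluene.

The two continuum models part most for acetonitrile: SMD gives a barrier 0.8 kcal/mol higher than the conductor-like model.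

Charges are IAO charges.

The labelled atoms are the ring carbons C1, C2 and C9 and the ring nitrogen N4 of the reactant: C2-C9 breaks, C2-C1 rises to a double bond, N4-C9 rises to a double bond, and C1-N4 drops to a single bond.

Signs aside, the labelled atoms bear about as much charge at the transition state as at the reactant end of the path.

Of every 100 steps computed alike whose labelled atoms bear about as much charge, signs aside, at the transition state, acetonitrile in the conductor-like model lowers the barrier in 48, leaves it about the same in 35 and raises it in 17: this step is one of the 17 with the higher barrier; in SMD acetonitrile raises this step's barrier.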